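`N#C[C:6]1=[CH:7][C@H:1]2[CH2:4][CH2:8][C@@H:3]1[C:2]([N+](=O)[O-])=[C:10]2C(F)(F)F`

Find the bonds C1-C4 and C3-C8 in this reaction, read from left to right: `N#C[C:6]1=[CH:7][C@H:1]2[CH2:4][CH2:8][C@@H:3]1[C:2]([N+](=O)[O-])=[C:10]2C(F)(F)F>>N#C[c:6]1[cH:3][c:2]([N+](=O)[O-])[c:10](C(F)(F)F)[cH:1][cH:7]1.[CH2:8]=[CH2:4]`. The step drawn here, read from left to right, is a retro-Diels-Alder loss of an alkene from a bicyclooctadiene to an arene.

Which bonds have to break? C1-C4 and C3-C8, the two that tie the C4 and C8 methylene carbons to the rest of the skeleton. Which have to form? None between atoms that start apart: every bond on the right joins two atoms already bonded on the left. C8-C4 rises to a double bond, and that pair leaves as ethene.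

What do you have on the left? A bicyclic diene with two bridgehead carbons, C1 and C3, each bearing one hydrogen. Three bridges join them. One runs through C7 and C6, which share a double bond; C6 carries the cyano group and C7 a hydrogen. Another runs through C10 and C2, which share the second double bond; C2 carries the nitro group and C10 the trifluoromethyl group. The third is the saturated pair C4 and C8.

And on the right? Besides ethene, there is a six-membered ring of C1, C7, C6, C3, C2 and C10, drawn as an arene. In that ring, C6 stands opposite C10, and C3 lies between C6 and C2.

The geometries are those optimised in the gas phase, and a solvent model enters by single-point energies on them; the level is B3LYP-D3(BJ)/def2-SVP throughout, and the kind of energy is electronic; the zero of every barrier is the reactant at its lowest located minimum. This step has a barrier of 29.0 kcal/mol in the gas phase and one of 28.9 kcal/mol in a conductor-like polarizable continuum model of acetonitrile, and the shift is -0.1 kcal/mol. Across the 158 steps counted in this class, eight of ten shifts lie from -1.2 kcal/mol to -0.1 kcal/mol, around a median of -0.7 kcal/mol; this step is one of the counted; it lies at the upper edge of that span. As for a further step of this class, the class's rule gives that step's barrier in the conductor-like model of acetonitrile as the one in the gas phase less 0.7 kcal/mol, the margin being 0.6 kcal/mol (so far does the span reach from its median); the margin tells how well the one medium's barrier can stand in for the other's, nothing on the continuum model's accuracy; more than half of the median shift is margin here (0.6 kcal/mol of 0.7 kcal/mol): the direction carries to a further step, the size much less so. With this step's own numbers the rule reads 29.0 kcal/mol less 0.7 kcal/mol, or 28.3 kcal/mol; the barrier computed in the conductor-like model of acetonitrile is 28.9 kcal/mol; the gap, 0.6 kcal/mol, lies inside the margin; had nothing been taken off, only 0.1 kcal/mol would lie between the two: this step is served better without the rule.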